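`[H]/[N:8]=[C:3](\C)N.N[CH:2]=[O:4]>>C[C@:3]1(N)[NH:8][O:4][C@@H:2]1N` Among the atoms of the imine group of the amidine and the carbonyl group of the formamide, which one becomes more negative by the largest amount on the way to the transition state? The amidine `[H]/[N:8]=[C:3](\C)N` has a carbon that bears a methyl group, an amino group and a doubly bonded imine nitrogen. Formamide, `N[CH:2]=[O:4]`, has an amino group on a carbonyl carbon. The product `C[C@:3]1(N)[NH:8][O:4][C@@H:2]1N` is a ring of four atoms. Two bonds form, C3-C2 and N8-O4. In the calculation, at the reactant end of the path the two partners lie side by side in one complex.

The IAO charges on the labelled atoms, at B3LYP-D3(BJ)/def2-SVP, in e, each at the reactant end of the path, at the transition state and at the product end: C3 0.27, 0.16, 0.20; N8 -0.50, -0.28, -0.27; O4 -0.48, -0.52, -0.35; C2 0.31, 0.28, 0.19. For the amidine carbon, the atom between the methyl group and the amino group, the calculation finds that on the way to the transition state C3 has become more negative by 0.11 e: the largest such shift among the labelled atoms. Its doubly bonded neighbour is the imine nitrogen, which keeps its one hydrogen in the product, and the largest shift toward positive charge among the labelled atoms on the way to the transition state is N8's: 0.22 e.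

Again reactant end, transition state, product end of the path: the Wiberg orders (IAO basis, at B3LYP-D3(BJ)/def2-SVP) of the bonds that change: C3-C2 0.00, 0.56, 0.91; N8-O4 0.00, 0.49, 0.96; C3-N8 1.83, 1.21, 0.93; C2-O4 1.75, 1.15, 0.91. A synchronicity of 1 would mean that the bonds that form or break (C3-C2 and N8-O4) have all gone through the same share of their change in bond order at the transition state; it is 0.91, and the bonds that only change their order are not counted in it. C3-C2 makes up 71% of the stretching of the two forming bonds in the transition state's imaginary mode (1110i cm-1): the largest share. Added up over the changing bonds that end at one atom, the Wiberg orders at the reactant end of the path, at the transition state and at the product end come to: C3 (C3-C2 and C3-N8): 1.83, 1.77, 1.84, the same within 0.10 at all three; N8 (N8-O4 and C3-N8): 1.83, 1.70, 1.89, lowest at the transition state. The reacting atoms C3, C2, O4 and N8 form a ring of four atoms at the transition state, and the computed path has there a barrier of 97.9 kcal/mol in electronic energy above the separated molecules at ωB97M-V/def2-TZVP//B3LYP-D3(BJ)/def2-SVP in the gas phase.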